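`C[Se:4]c1ccc(F)cc1.C[C:8](=[O:2])[O:3][OH:7]`

What happens to Se4-O7, H7-O2, O7-H7 and O7-O3 in `C[Se:4]c1ccc(F)cc1.C[C:8](=[O:2])[O:3][OH:7]>>C[Se@@:4](c1ccc(F)cc1)=[O:7].C[C:8]([OH:2])=[O:3]`? As drawn, from left to right, this step is an oxidation of a selenide to the selenoxide by a peracid. Let us take it slowly, molecule by molecule. On the left stands the selenide: Se4 carries a methyl group and a phenyl ring with fluorine para to selenium. Beside it stands peracetic acid, with a methyl group on the carbonyl carbon C8. O2 is its carbonyl oxygen and O3 its single-bonded oxygen on C8; O3 is joined to O7, and O7 bears H7. On the right stand the selenoxide and acetic acid. Se4-O7 and H7-O2 are the two new bonds, and O7-O3 and O7-H7 are gone. O7 passes from O3 to Se4, where it is drawn with a double bond. Se4 carries three groups on the product side and is drawn with a defined configuration. H7 passes from O7 to O2, and O2 is the hydroxyl oxygen of acetic acid. C8-O2 drops to a single bond. O3-C8 rises to a double bond. One set of geometries, optimised at B3LYP-D3(BJ)/def2-SVP, serves both levels; electronic energies in the gas phase are used throughout; by reaction energy is meant the difference between the separate, relaxed molecules of the two sides. For this step the calculation gives a reaction energy of -24.9 kcal/mol at B3LYP-D3(BJ)/def2-SVP and of -30.7 kcal/mol at ωB97M-V/def2-TZVP; the shift is -5.8 kcal/mol. In this class, with 47 steps counted, the median shift is -5.1 kcal/mol and eight of ten fall between -6.0 kcal/mol and -3.7 kcal/mol; this step is among those counted and lies inside that span. On a further step of the class, its reaction energy at B3LYP-D3(BJ)/def2-SVP less 5.1 kcal/mol stands for the one at ωB97M-V/def2-TZVP; 1.4 kcal/mol is the margin, that span's farthest reach from its median; it is the shift's spread that the margin measures: how near either level comes to the true value is another matter. Worked on this step, -24.9 kcal/mol less 5.1 kcal/mol makes -30.0 kcal/mol, against -30.7 kcal/mol at ωB97M-V/def2-TZVP; the difference, 0.7 kcal/mol, is inside the margin; taken over unchanged, the value at B3LYP-D3(BJ)/def2-SVP would lie 5.8 kcal/mol from the one at ωB97M-V/def2-TZVP.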